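`C/[CH:8]=[CH:3]\[C:1](N)=[CH:7]\C`

Look with me at the ring of four atoms in which everything happens at the saddle point: C1, C3, C8 and C7. Here is the step with its labels, `C/[CH:8]=[CH:3]\[C:1](N)=[CH:7]\C>>C[CH:8]1[CH:3]=[C:1](N)[CH:7]1C`. The open chain `C/[CH:8]=[CH:3]\[C:1](N)=[CH:7]\C` carries two double bonds as drawn, joined through C1-C3, with an amino group on C1 and a methyl group at each end carbon, C7 and C8.

What has to happen for `C[CH:8]1[CH:3]=[C:1](N)[CH:7]1C` to appear? C7-C8 forms, and that new bond joins the two chain ends. C1-C7 drops to a single bond. C3-C8 drops to a single bond as well. C1-C3 rises to a double bond. Count them: one new bond, and three bonds whose order changes, all among the same four carbons. The amino group stays on C1 and the methyl groups stay where they were.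

Now to the energies, and you need a convention in hand; what follows is electronic energy at B3LYP-D3(BJ)/def2-SVP in the gas phase wherever nothing else is named, with each barrier counted from the minimum at the reactant end of the path. The saddle point and the minima on either side of it were optimised there, and the remaining levels are single points on those structures. Two questions are open. How high is the barrier? And how does that number move when the level changes?

Start with the geometry's own level, where the calculation gives a barrier of 41.6 kcal/mol in electronic energy above the minimum at the reactant end of the path at B3LYP-D3(BJ)/def2-SVP in the gas phase. Take the next level, and the calculation gives a barrier of 44.2 kcal/mol in electronic energy above the minimum at the reactant end of the path at M06-2X/def2-TZVP//B3LYP-D3(BJ)/def2-SVP in the gas phase. For the third one it gives a barrier of 42.9 kcal/mol in electronic energy above the minimum at the reactant end of the path at ωB97M-V/def2-TZVP//B3LYP-D3(BJ)/def2-SVP in the gas phase.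

And the energy between the two ends of the path? The calculation gives a reaction energy of 6.1 kcal/mol in electronic energy between the minima at the two ends of the path at B3LYP-D3(BJ)/def2-SVP in the gas phase. Next it gives a reaction energy of 5.9 kcal/mol in electronic energy between the minima at the two ends of the path at M06-2X/def2-TZVP//B3LYP-D3(BJ)/def2-SVP in the gas phase. Then it gives a reaction energy of 4.4 kcal/mol in electronic energy between the minima at the two ends of the path at ωB97M-V/def2-TZVP//B3LYP-D3(BJ)/def2-SVP in the gas phase.

Now set each barrier against the one you started from, in the same order. In electronic energy in the gas phase, the change from B3LYP-D3(BJ)/def2-SVP to M06-2X/def2-TZVP//B3LYP-D3(BJ)/def2-SVP raises the barrier, counted from the minimum at the reactant end of the path, by 2.6 kcal/mol. In electronic energy in the gas phase, the change from B3LYP-D3(BJ)/def2-SVP to ωB97M-V/def2-TZVP//B3LYP-D3(BJ)/def2-SVP raises the barrier, counted from the minimum at the reactant end of the path, by 1.3 kcal/mol.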